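A methyl group on nitrogen, a cyclobutyl ring on the neighbouring carbon and an acetyl group on oxygen: these are the groups at the reacting atoms in `C/[N:7]=[C:4](\C1CCC1)[O:6][C:2](C)=O>>C[N:7]([C:4](C1CCC1)=[O:6])[C:2](C)=O`. The step drawn here, read from left to right, is a Mumm rearrangement.

The reactant `C/[N:7]=[C:4](/[O:6][C:2](C)=O)C1CCC1` is a single molecule, and the whole step takes place within it. Its reacting atoms form an open chain of four: N7, C4, O6 and C2. N7 carries the methyl group and is double-bonded to C4. C4 carries the cyclobutyl ring, attached through one ring carbon, and is single-bonded to O6. O6 links C4 to C2, the carbonyl carbon of the acetyl group. C2 also bears a methyl group and its own carbonyl oxygen, and these stay as they are. In the reactant, N7 and C2 are not bonded; C4 and O6 stand between them along the chain. The four-membered ring stays on C4 on both sides of the arrow, and the methyl group stays on N7.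

Four bonds change. N7-C2 forms. O6-C2 breaks. C4-O6 rises to a double bond. C4-N7 drops to a single bond. The acetyl group has passed from oxygen to nitrogen, and no atom enters or leaves. In the product `C[C:2](=O)[N:7](C)[C:4](=[O:6])C1CCC1`, N7 bears two carbonyl groups and the methyl group, and C4 is a carbonyl carbon that carries the cyclobutyl ring.

Barriers from the reactant at its lowest located minimum, in electronic energy, in the gas phase, on geometries optimised at B3LYP-D3(BJ)/def2-SVP. 17.2 kcal/mol at B3LYP-D3(BJ)/def2-SVP, 16.9 kcal/mol at B3LYP-D3(BJ)/def2-TZVP: this step's barrier moves by -0.3 kcal/mol between the two. Over 110 steps of the class, computed alike, that change has a median of -0.1 kcal/mol; its middle eight tenths run from -0.6 kcal/mol to +0.5 kcal/mol: this step lies inside that span. Between B3LYP-D3(BJ)/def2-SVP and B3LYP-D3(BJ)/def2-TZVP the class's median move is small, -0.1 kcal/mol: on a next step of this class computed alike it is the allowance that counts: 0.6 kcal/mol around the barrier at B3LYP-D3(BJ)/def2-SVP with the median added, as in eight of ten or more of these steps. For this step the sum is 17.1 kcal/mol and the barrier at B3LYP-D3(BJ)/def2-TZVP 16.9 kcal/mol: 0.2 kcal/mol apart, within the allowance; taken as it is, the barrier at B3LYP-D3(BJ)/def2-SVP misses that at B3LYP-D3(BJ)/def2-TZVP by 0.3 kcal/mol; this step is itself among the 110 steps counted.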